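Study notes on one step, read from the drawing. The reaction: `C/[CH:9]=[CH:7]/[CH:6]=[CH:4]/CO.FC[CH:3]=[O:5]>>C[C@@H:9]1[CH:7]=[CH:6][C@H:4](CO)[C@@H:3](CF)[O:5]1`. C9 carries a methyl group and C4 carries a hydroxymethyl group, and these two atoms are the ends of the chain of four carbons C9, C7, C6, C4. C3 is the aldehyde carbon, double-bonded to O5, and a fluoromethyl group sits on it. What must change can be read off too. C4-C3 forms and C9-O5 forms. C3-O5 drops to a single bond, C4-C6 drops to a single bond and C7-C9 drops to a single bond, while C6-C7 rises to a double bond. The product is a six-membered ring containing O5, with the methyl group on C9, the hydroxymethyl group on C4 and the fluoromethyl group on C3. The path in these notes is the exo one.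

As drawn, from left to right, this step is a hetero-Diels-Alder reaction of a diene with a heterodienophile.

What would one expect from the structures alone? The forecaster judged that an aldehyde would be a modest partner for a diene. It reasoned that the fluoromethyl group would lower the carbonyl's unoccupied orbital and help C3 engage C4. It reasoned that the diene carried only weak alkyl donors and would get no strong help from polarization. The forecaster assumed that the diene would pay a small price to reach the s-cis conformation. It concluded that this uncatalysed addition should need clearly more than the all-carbon addition of a comparable diene to an activated alkene. The forecaster reasoned that two pi bonds would be traded for two sigma bonds, leaving one alkene in the ring. It argued that turning a carbonyl pi bond into a carbon-oxygen sigma bond would pay less than the all-carbon case. It expected the step to release energy on balance.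

Now the calculation. Convention for these notes: unless something else is named, barriers are counted from the separated molecules and given in electronic energy, in the gas phase, at ωB97M-V/def2-TZVP//B3LYP-D3(BJ)/def2-SVP. The calculation finds a barrier that comes to 20.8 kcal/mol in electronic energy above the separated molecules at ωB97M-V/def2-TZVP//B3LYP-D3(BJ)/def2-SVP in the gas phase. The blind forecast of 24.0 kcal/mol for the barrier in electronic energy above the separated molecules at ωB97M-V/def2-TZVP//B3LYP-D3(BJ)/def2-SVP in the gas phase turned out 3.2 kcal/mol too high.

The two molecules can also sit together as a complex, and that minimum is a second starting point. Counted from there, the step has a barrier that comes to 24.5 kcal/mol in electronic energy above the complex of the two partners at ωB97M-V/def2-TZVP//B3LYP-D3(BJ)/def2-SVP in the gas phase. Gap between the two zeros: counted from the complex of the two partners the barrier in electronic energy at B3LYP-D3(BJ)/def2-SVP in the gas phase is 7.2 kcal/mol higher than counted from the separated molecules. Keep basis-set superposition in mind: with a double-zeta basis, partners that sit close use each other's basis functions, so the complex and the saddle point both come out a few kcal/mol too low relative to the separated molecules.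

Next question: what does the barrier do when only the level changes and the geometries stay put? The barrier in electronic energy above the separated molecules in the gas phase, always with the saddle point and the minima on both sides as optimised at B3LYP-D3(BJ)/def2-SVP, comes to 13.7 kcal/mol at B3LYP-D3(BJ)/def2-SVP, 13.0 kcal/mol at B3LYP-D3(BJ)/6-31G(d), 18.7 kcal/mol at M06-2X/6-311+G(d,p), 20.8 kcal/mol at ωB97X-D/6-311+G(d,p) and 20.8 kcal/mol at ωB97M-V/def2-TZVP. Taking the shifts one at a time, from B3LYP-D3(BJ)/def2-SVP to B3LYP-D3(BJ)/6-31G(d)//B3LYP-D3(BJ)/def2-SVP the barrier, counted from the separated molecules, moves by 0.7 kcal/mol: the two values count as about the same; both barriers are in electronic energy in the gas phase. Next, from B3LYP-D3(BJ)/def2-SVP to M06-2X/6-311+G(d,p)//B3LYP-D3(BJ)/def2-SVP the barrier, counted from the separated molecules, rises by 5.0 kcal/mol; both barriers are in electronic energy in the gas phase. And from B3LYP-D3(BJ)/def2-SVP to ωB97X-D/6-311+G(d,p)//B3LYP-D3(BJ)/def2-SVP the barrier, counted from the separated molecules, rises by 7.1 kcal/mol; both barriers are in electronic energy in the gas phase.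

Where the step leads: the blind forecast of -20.0 kcal/mol for the reaction energy in electronic energy between the separate, relaxed molecules of the two sides at ωB97M-V/def2-TZVP//B3LYP-D3(BJ)/def2-SVP in the gas phase turned out 10.6 kcal/mol too high. The step has a reaction energy of -30.6 kcal/mol in electronic energy between the separate, relaxed molecules of the two sides at ωB97M-V/def2-TZVP//B3LYP-D3(BJ)/def2-SVP in the gas phase. The path has a reaction energy of -25.6 kcal/mol in electronic energy between the minima at the two ends of the path at ωB97M-V/def2-TZVP//B3LYP-D3(BJ)/def2-SVP in the gas phase. The same path has a reaction energy of -22.3 kcal/mol in electronic energy between the minima at the two ends of the path at B3LYP-D3(BJ)/def2-SVP in the gas phase.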